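The reactant `O=[C:2]1[CH:7]=[C:4](OC(F)(F)F)[C@H:3]1F` is a four-membered ring made of C2, C7, C4 and C3. C2 carries the carbonyl oxygen and C7 carries a hydrogen. C4 carries the trifluoromethoxy group through its oxygen, and C3 carries a hydrogen and a fluorine. C3 is the one stereocentre of the drawn molecule, and it stands next to both the carbonyl carbon and the carbon with the trifluoromethoxy group.

The bond C2-C3 breaks and the ring opens. C2-C7 rises to a double bond, and C2 ends as the ketene carbon. C4-C3 rises to a double bond, and C7-C4 drops to a single bond. These bond changes are common to both paths, and the fork lies in the arrangement around the new double bond. The Z-alkene path runs `O=[C:2]1[CH:7]=[C:4](OC(F)(F)F)[C@H:3]1F>>O=[C:2]=[CH:7]/[C:4](OC(F)(F)F)=[CH:3]/F`. The E-alkene path runs `O=[C:2]1[CH:7]=[C:4](OC(F)(F)F)[C@H:3]1F>>O=[C:2]=[CH:7]/[C:4](OC(F)(F)F)=[CH:3]\F`. In the Z-alkene the fluorine on C3 lies on the same side of the double bond as the oxygen on C4. In the E-alkene the fluorine lies on the same side as C7 and the ketene arm.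

The forecaster reasoned that the two paths would differ in the sense of rotation at C3. It reasoned that the fluorine would turn inward toward C7 on the way to the E-alkene, and that it would turn outward toward the oxygen on the way to the Z-alkene. The forecaster argued that an inward fluorine would suffer a filled-filled repulsion between its lone pairs and the density of the breaking bond. The forecaster thought that an outward fluorine would let a lone pair stabilise the transition state. It judged that an inward fluorine would also press on the hydrogen and the ketene at C7, whereas an outward fluorine would meet only a mild contact with the oxygen. The forecaster expected that the Z-alkene path would have the lower barrier, and it guessed a size for the gap.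

Barriers are counted from the reactant at its lowest located minimum; unless something else is named they are given in electronic energy, in the gas phase, at ωB97M-V/def2-TZVP//B3LYP-D3(BJ)/def2-SVP. On the order of the two paths, the blind forecast that the Z-alkene path would have the lower barrier holds: the barrier in electronic energy above the reactant at its lowest located minimum at ωB97M-V/def2-TZVP//B3LYP-D3(BJ)/def2-SVP in the gas phase on the Z-alkene path, 25.2 kcal/mol, is lower than that on the E-alkene path, 34.5 kcal/mol. The blind forecast of 6.0 kcal/mol for the gap by which the Z-alkene path would lie below the other, both barriers taken in electronic energy above the reactant at its lowest located minimum at ωB97M-V/def2-TZVP//B3LYP-D3(BJ)/def2-SVP in the gas phase, came out 3.3 kcal/mol too small.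

In the calculation, the barrier in electronic energy above the reactant at its lowest located minimum at ωB97M-V/def2-TZVP//B3LYP-D3(BJ)/def2-SVP in the gas phase of the Z-alkene path lies 9.3 kcal/mol below that of the E-alkene path. The Z-alkene path is favoured over the E-alkene path, of the paths computed.

The saddle points themselves come next. By bond order is meant the Wiberg bond order in the IAO basis, by charge the IAO charge, at B3LYP-D3(BJ)/def2-SVP. Two questions can be put to them: where each stands along its path, and how the charge sits on the two ends of the breaking bond. On the position along the path, the transition state is central in both paths. At the carbon that bears the fluorine, the charge on C3 at the E-alkene transition state, 0.04 e, and that at the Z-alkene transition state, 0.05 e, are about the same. The other end of the breaking bond shows C2 with a charge of 0.39 e at the Z-alkene transition state and C2 with a charge of 0.41 e at the E-alkene transition state.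

Turning from the saddle points to the separated products, the reaction energy in electronic energy between the separate, relaxed molecules of the two sides at ωB97M-V/def2-TZVP//B3LYP-D3(BJ)/def2-SVP in the gas phase on the E-alkene path, 1.6 kcal/mol, is lower than that on the Z-alkene path, 2.7 kcal/mol. Beside these stands the pair of barriers from the method that produced the geometries: the barrier in electronic energy above the reactant at its lowest located minimum at B3LYP-D3(BJ)/def2-SVP in the gas phase on the Z-alkene path, 21.1 kcal/mol, is lower than that on the E-alkene path, 30.5 kcal/mol.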